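The bonds to be made and broken carry their atom labels in the reaction as drawn: `O=C1CC[N+:8](=[CH2:3])[N-:4]1.C=CC[CH:9]=[CH2:5]>>C=CC[C@@H:9]1[N:4]2C(=O)CC[N:8]2[CH2:3][CH2:5]1`. As drawn, from left to right, this step is a 1,3-dipolar cycloaddition of an azomethine imine to an alkene. The new bonds are C3-C5 and N4-C9, and they join the two molecules. The azomethine imine `O=C1CC[N+:8](=[CH2:3])[N-:4]1` is a five-membered ring of a carbonyl carbon, two methylene carbons, N8 and N4. N4 carries the formal negative charge and is bonded to the carbonyl carbon and to N8. N8 carries the formal positive charge and is double-bonded to C3, a methylene carbon outside the ring. The alkene `C=CC[CH:9]=[CH2:5]` has two double bonds, of which C5-C9 reacts: C5 is a methylene end, and C9 bears one hydrogen and the allyl group. C3-N8 drops to a single bond, and C5-C9 drops to a single bond. The product `C=CC[C@@H:9]1[N:4]2C(=O)CC[N:8]2[CH2:3][CH2:5]1` has no formal charge on N4 or N8. In it, a new five-membered ring of N4, N8, C3, C5 and C9 shares the two nitrogen atoms with the original ring, and C9 is a stereocentre. The level is B3LYP-D3(BJ)/def2-SVP throughout, and the kind of energy is electronic; the zero of every barrier is the separated molecules; no structure was relaxed in a solvent model: each such model acts on the gas-phase geometries as they are. The barrier of this step is 3.1 kcal/mol in the gas phase, 5.2 kcal/mol in a conductor-like polarizable continuum model of toluene; that makes a shift of +2.1 kcal/mol. Taking the 222 counted steps of the class together, this change of medium moves the barrier by +1.6 kcal/mol in the median; +0.8 kcal/mol to +2.6 kcal/mol covers eight of ten steps; this step belongs to those counted and lies within that span. With a further step of the class in view, add 1.6 kcal/mol to its barrier in the gas phase to estimate the one in the conductor-like model of toluene, in most cases within 1.0 kcal/mol (so far does the span reach from its median); what the margin covers is the shift's spread among the counted steps, not a model's error; with 1.0 kcal/mol of margin on 1.6 kcal/mol, eight cases of ten share the sign of the shift, while its size runs from +0.8 kcal/mol to +2.6 kcal/mol. Taking this step as the case, 3.1 kcal/mol plus 1.6 kcal/mol is 4.7 kcal/mol; the barrier computed in the conductor-like model of toluene is 5.2 kcal/mol; the two lie 0.5 kcal/mol apart, inside the margin; the barrier in the gas phase, left as it is, lies 2.1 kcal/mol from the value computed in the conductor-like model of toluene.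

How often such an estimate holds was counted on some computed cases of the class; for further cases it may hold less often.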